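The one bond that has to break in `CC(=O)O[C:2]1=[CH:8][O:4][C:1]1(C)C>>CC(=O)O[C:2]([CH:8]=[O:4])=[C:1](C)C` is O4-C1, and no bond forms between atoms that are apart in the reactant. As drawn, from left to right, this step is a four-electron ring opening of a 2H-oxete. The reactant is a neutral four-membered ring of three carbon atoms and one oxygen atom, with one carbon-carbon double bond in the ring. C1 is the saturated ring carbon and bears two methyl groups, and O4-C1 joins it to the ring oxygen. The double bond of the ring is C8-C2: C8 bears one hydrogen, and C2 bears the single-bonded oxygen of an acetate group. The product is an open-chain isomer of the reactant, with one molecule on each side of the arrow. Once O4-C1 is gone, O4 is a terminal oxygen on C8, and O4-C8 rises to a double bond, which turns C8 and its hydrogen into an aldehyde group. C8-C2 drops to a single bond and links that aldehyde group to C2. C2-C1 rises to a double bond, the new carbon-carbon double bond of the product, with the two methyl groups at its C1 end and the acetate oxygen at its C2 end. Carbonyl groups number two on the product side, the aldehyde and the acetate, and one on the reactant side. The two reaction energies told here are taken between the reactant and the product, each at its lowest located minimum, as the product side's energy less the reactant side's; geometries, harmonic frequencies and energies are all computed at B3LYP-D3(BJ)/def2-SVP in the gas phase; in this class one molecule becomes another; 298.15 K, every species an ideal gas at 1 atm. This step has an electronic reaction energy of -27.5 kcal/mol; in free energy it stands at -29.4 kcal/mol: a correction of -1.9 kcal/mol. The number of molecules stays the same, so translation and nearly all rotation carry over: the entropy term alone comes to -1.7 kcal/mol; the rest of the correction, -0.2 kcal/mol, is zero-point energy and thermal enthalpy. Taking every class together, over 14,077 computed steps in which one molecule becomes another, none larger than 26 non-hydrogen atoms, around a median of 0.0 kcal/mol, four in five of the corrections lie from -1.7 kcal/mol to +2.8 kcal/mol; without a class to go by, the estimate is the electronic reaction energy itself, give or take 2.8 kcal/mol. The 319 steps counted for this class have their median correction at -1.3 kcal/mol, and four in five of the corrections lie between -2.0 kcal/mol and -0.7 kcal/mol; the step told here stands inside that range. To estimate the reaction energy in free energy of a further step of this class, take 1.3 kcal/mol off its electronic reaction energy and allow 0.7 kcal/mol, that range's farthest reach from its median; the two margins come from how far the corrections scatter; the error of the level itself is in neither. Worked on this step, the rule by the count of molecules keeps -27.5 kcal/mol; computed: -29.4 kcal/mol; 1.9 kcal/mol apart, inside the count's margin of 2.8 kcal/mol. The class's rule on this step: -27.5 kcal/mol less 1.3 kcal/mol gives -28.8 kcal/mol, 0.6 kcal/mol from the computed -29.4 kcal/mol, inside the class's margin of 0.7 kcal/mol; of the two the class's rule lands nearer.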